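Let me look at the two molecules before anything else. The alkyne is `C[C:5]#[CH:8]`. C5 carries the methyl group and C8 carries a hydrogen. Its two ends are different, and that matters here. The other molecule is `FC(F)[S:7][OH:3]`. S7 carries the difluoromethyl group and O3, and O3 carries H3.

Now what has to happen. H3 has to leave O3 and go to an alkyne carbon. S7 has to bond to an alkyne carbon too. O3 stays on S7. There are two alkyne carbons and two things arriving, and I see exactly two ways to pair them.

The first way is `C[C:5]#[CH:8].FC(F)[S:7][OH:3]>>C[C:5](=[CH2:8])[S@:7](C(F)F)=[O:3]`. Here C8-H3 forms, C5-S7 forms and O3-H3 breaks. C5 ends up holding the methyl group and sulfur. C8 becomes a methylene end.

The second way is `C[C:5]#[CH:8].FC(F)[S:7][OH:3]>>C/[CH:5]=[CH:8]/[S@@:7](C(F)F)=[O:3]`. Here C5-H3 forms, C8-S7 forms and O3-H3 breaks. C5 ends up holding the methyl group and the former H3. C8 ends up holding sulfur and its original hydrogen.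

Each way makes two bonds and breaks one. O3-H3 breaks on both paths. That bond is my common thread. C5-C8 is drawn triple on the left and double on the right of both reactions, and O3-S7 goes from single to double in both. The two products have the same atoms and differ in the carbon that holds sulfur.

Three things are open. How far has each changing bond come at each transition state? What barrier does each path have? Where do the two transition states differ, and where do they match? I take them in that order.

I start with the path that bonds S7 to C5. Its transition state shows lengths of 1.37 Å for C8-H3 and 2.45 Å for C5-S7 and 1.22 Å for O3-H3 at the transition state of the sulfur at more substituted carbon path. Those are distances, and I also want progress along each bond. For that I need a yardstick: the bond orders are of Wiberg's kind, in the IAO basis, at B3LYP-D3(BJ)/def2-SVP. What about the new bond to hydrogen? C8-H3 has covered 44% of the way to its product bond order at the transition state of the sulfur at more substituted carbon path. And the new bond to sulfur? C5-S7 has covered 38% of the way to its product bond order. And the bond that breaks? O3-H3 has covered 44% of the way to its product bond order.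

Now the path that bonds S7 to C8. I ask the same things in the same order. Its transition state shows lengths of 1.41 Å for C5-H3 and 2.37 Å for C8-S7 and 1.19 Å for O3-H3 at the transition state of the sulfur at less substituted carbon path. What about its new bond to hydrogen? C5-H3 has covered 40% of the way to its product bond order. And its new bond to sulfur? C8-S7 has covered 44% of the way to its product bond order. And the bond that breaks here? O3-H3 has covered 40% of the way to its product bond order.

I have both geometries. Now the energies. Energies are given in electronic energy at ωB97M-V/def2-TZVP//B3LYP-D3(BJ)/def2-SVP in the gas phase and a barrier is counted from the separated molecules, unless something else is named. Both paths start from the same two molecules, and I can put their barriers side by side. Going from the sulfur at less substituted carbon path to the sulfur at more substituted carbon path lowers the barrier in electronic energy above the separated molecules at ωB97M-V/def2-TZVP//B3LYP-D3(BJ)/def2-SVP in the gas phase by 2.5 kcal/mol, from 18.8 kcal/mol to 16.3 kcal/mol. That settles the verdict: the sulfur at more substituted carbon path is favoured over the sulfur at less substituted carbon path, of the paths computed.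

What about the two products? The reaction energy in electronic energy between the separate, relaxed molecules of the two sides at ωB97M-V/def2-TZVP//B3LYP-D3(BJ)/def2-SVP in the gas phase on the sulfur at less substituted carbon path, -26.5 kcal/mol, and that on the sulfur at more substituted carbon path, -26.0 kcal/mol, are about the same.

Back to the transition states, one question at a time. Where does each stand between its two ends? The transition state is central in both paths. How does the common thread compare across the two paths? The share of its change in bond order that O3-H3 has made at the transition state of the sulfur at less substituted carbon path, 40%, and that at the transition state of the sulfur at more substituted carbon path, 44%, are about the same.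

Next I look at H3, which is the atom in transit on both paths. It has one bond going and one bond coming. How do those two compare on each path? At the transition state of the sulfur at more substituted carbon path, O3-H3 and C8-H3 are about equally far along. The other path gets the same question. At the transition state of the sulfur at less substituted carbon path, O3-H3 and C5-H3 are about equally far along.

One check on the two paths remains. The barrier in electronic energy above the separated molecules at B3LYP-D3(BJ)/def2-SVP in the gas phase on the sulfur at more substituted carbon path, 9.1 kcal/mol, is lower than that on the sulfur at less substituted carbon path, 13.0 kcal/mol.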